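`COC(OC)[CH2:5][OH:4].C1CC1[CH:2]=[O:3]`

H5-C2, H4-O3, H5-C5 and O4-H4 are the bonds to be made and broken in `COC(OC)[CH2:5][OH:4].C1CC1[CH:2]=[O:3]>>COC(OC)[CH:5]=[O:4].C1CC1[CH2:2][OH:3]`. As drawn, from left to right, this step is an uncatalysed transfer of two hydrogens from an alcohol to a carbonyl group. The alcohol `COC([CH2:5][OH:4])OC` is a two-carbon chain. C5 carries the hydroxyl oxygen O4, which bears H4, and two hydrogens, of which H5 is the one that moves. The remaining neighbour of C5 is a carbon with two methoxy groups and one hydrogen. The carbonyl partner `[O:3]=[CH:2]C1CC1` is an aldehyde: C2 is double-bonded to O3, carries one hydrogen, and is attached to a carbon of a three-membered carbocycle. H5 passes from C5 to C2, where H5-C5 breaks and H5-C2 forms. H4 passes from O4 to O3, where O4-H4 breaks and H4-O3 forms. C5-O4 rises to a double bond, and the alcohol becomes the aldehyde `COC([CH:5]=[O:4])OC`. C2-O3 drops to a single bond, and the aldehyde partner becomes the alcohol `[OH:3][CH2:2]C1CC1`, in which C2 carries two hydrogens and O3 carries the former H4. Nothing was optimised in a solvent model: the gas-phase geometries are kept, and the energy in such a model is computed on them as they are; one level serves throughout, B3LYP-D3(BJ)/def2-SVP, and the energies are electronic; as its zero a barrier has the separated molecules. For this step the calculation gives a barrier of 23.7 kcal/mol in the gas phase and of 24.9 kcal/mol in a conductor-like polarizable continuum model of toluene; the shift with the change of medium is +1.2 kcal/mol. Across the 249 steps counted in this class, the barrier shifts by a median of +1.4 kcal/mol, in eight of ten steps by +1.0 kcal/mol to +1.7 kcal/mol; this step, itself counted, lies within that span. With a further step of the class in view, add 1.4 kcal/mol to the value in the gas phase, and the result estimates that step's barrier in the conductor-like model of toluene; the margin on that is 0.4 kcal/mol, the span's greatest distance from the median; what the margin covers is the shift's spread among the counted steps, not a model's error. For the step at hand, 23.7 kcal/mol plus 1.4 kcal/mol gives 25.1 kcal/mol, beside 24.9 kcal/mol computed in the conductor-like model of toluene, a distance of 0.2 kcal/mol, inside the margin; had nothing been added, 1.2 kcal/mol would lie between the two. This step's gas-phase barrier is better taken from ωB97M-V/def2-TZVP, which on the same geometries gives 32.1 kcal/mol.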